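Notes to self on the ring splitting of `C[CH:9]1[NH:4][C:6](=O)[NH:7]1`. Start with what sits where. The ring has four atoms: C9, N4, C6 and N7. C9 carries the methyl group and a hydrogen, and it is bonded to both ring nitrogens. C6 is the carbonyl carbon, and it too is bonded to both nitrogens. N4 and N7 each carry one hydrogen. The whole change is `C[CH:9]1[NH:4][C:6](=O)[NH:7]1>>[H]/[N:4]=[CH:9]\C.O=[C:6]=[NH:7]`. Two ring bonds go: C9-N7 breaks and N4-C6 breaks. What remains of the ring is one piece holding N4 and C9 with the methyl group, `[H]/[N:4]=[CH:9]\C`, and one piece holding N7, C6 and the oxygen, `[NH:7]=[C:6]=O`. In the drawn products C9-N4 rises to a double bond, and N7-C6 rises to a double bond. The reacting atoms form a ring of four atoms at the transition state.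

What would one expect from the structures alone? The forecaster reasoned that a four-center splitting with both bonds going evenly should be electronically disfavored, so the two breaks should be spread out along the path. The forecaster argued that stretching C9-N7 would put positive character on C9, where the methyl group and the lone pair of N4 could support it. It reasoned that the negative character left on N7 would be spread toward the carbonyl oxygen. Stretching N4-C6 was thought to be the poorer choice, since it would leave negative character on an amine-type nitrogen and positive character on the carbonyl carbon. So the forecaster expected C9-N7 to change before N4-C6. Because the other break would trail, the forecaster expected a late transition state and a path in two stages over one saddle. For the height, the forecaster thought that the opening of the small ring would help, but that two bonds to nitrogen would still have to be paid for.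

Conventions before any number: the level is B3LYP-D3(BJ)/def2-SVP in the gas phase and the energies are given in electronic energy, unless something else is named; a barrier is counted from the minimum at the reactant end of the path. Also, the charges are IAO charges and the bond orders are of Wiberg's kind, in the IAO basis.

Now walk the path from the reactant end. The place to look is the top of the climb, with an eye on both ring bonds: at 37% of the stretch of the path in which the bonds change the electronic energy at B3LYP-D3(BJ)/def2-SVP in the gas phase is 39.1 kcal/mol above the minimum at the reactant end of the path, with C9-N7 at 2.18 Å (bond order 0.34), N4-C6 at 1.54 Å (0.78). As a barrier, the calculation gives a barrier of 39.1 kcal/mol in electronic energy above the minimum at the reactant end of the path at B3LYP-D3(BJ)/def2-SVP in the gas phase. Right beside it, with the other functional on the same geometry, the calculation gives a barrier of 41.2 kcal/mol in electronic energy above the minimum at the reactant end of the path at ωB97M-V/def2-TZVP//B3LYP-D3(BJ)/def2-SVP in the gas phase. On the height, the blind forecast of 38.0 kcal/mol for the barrier in electronic energy above the minimum at the reactant end of the path at B3LYP-D3(BJ)/def2-SVP in the gas phase came out 1.1 kcal/mol too low, which counts as a hit.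

Where does the saddle lie among the bond changes? On that point, the blind forecast that the transition state would be late does not hold: judged by how far the bond changes have come, the transition state is central.

Which of the two ring bonds is the one to watch beyond the top? A marker for each helps here: C9-N7 is half changed at 30% of the stretch of the path in which the bonds change, and N4-C6 is half changed at 61% of that stretch. On the sequence, the blind forecast that C9-N7 would change before N4-C6 along the path holds: along the path N4-C6 lags behind C9-N7.

Next look toward the product end, where the two fragments are separating, and check both distances again: at 76% of the stretch of the path in which the bonds change the electronic energy at B3LYP-D3(BJ)/def2-SVP in the gas phase is 30.1 kcal/mol above the minimum at the reactant end of the path, with C9-N7 at 2.60 Å (bond order 0.02), N4-C6 at 1.89 Å (0.38).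

Last question for these notes: how many stages does the path have? Here the blind forecast that the path would run in two stages does not hold: the path has a single stage.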